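`CO[C:6]1=[C:3](OC)[C@@H:1](OC(C)=O)[C:5]1=O`

How high is the barrier of the step below, and what does that number depend on?

The four-membered ring carries a methoxy group on C6 and another on C3, and these two carbons share the ring double bond. C1 bears one hydrogen and the acetoxy group. C5 is the ring carbonyl carbon, bonded to both C1 and C6. The step as drawn is `CO[C:6]1=[C:3](OC)[C@@H:1](OC(C)=O)[C:5]1=O>>CO[C:6](/[C:3](OC)=[CH:1]/OC(C)=O)=[C:5]=O`. The step drawn here, read from left to right, is an electrocyclic ring opening of a cyclobutenone to a vinylketene. C5-C1 breaks, C5-C6 rises to a double bond, C3-C1 rises to a double bond, and C6-C3 drops to a single bond.

The forecaster reasoned that the four-membered ring must be twisted and not simply stretched. It expected the opening of that ring to help the barrier considerably. The forecaster argued that the two methoxy groups would stabilise the partial positive character developing at C1, but was probably mistaken about the one on C3, as only the one on C6 is placed to do so by resonance. An acetoxy group turning outward should also lower the transition state somewhat. The forecaster inferred a barrier below that of the bare ring. For the overall energy, the forecaster reasoned that opening the four-membered ring would release energy. It argued that trading the conjugated enone for a ketene with an alkoxy group on its ketene carbon would cost energy. It concluded that these effects would nearly cancel and that the step would be modestly endothermic.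

Energies are given in electronic energy at ωB97M-V/def2-TZVP//B3LYP-D3(BJ)/def2-SVP in the gas phase, unless something else is named, and a barrier is counted from the minimum at the reactant end of the path. For this saddle point the calculation gives a 28.5 kcal/mol barrier in electronic energy above the minimum at the reactant end of the path at ωB97M-V/def2-TZVP//B3LYP-D3(BJ)/def2-SVP in the gas phase. The blind forecast of 28.0 kcal/mol for the barrier in electronic energy above the minimum at the reactant end of the path at ωB97M-V/def2-TZVP//B3LYP-D3(BJ)/def2-SVP in the gas phase came out 0.5 kcal/mol too low, which counts as a hit.

The kind of energy comes next. The vibrational correction brings a 26.9 kcal/mol barrier in electronic energy with zero-point energy above the minimum at the reactant end of the path at ωB97M-V/def2-TZVP//B3LYP-D3(BJ)/def2-SVP in the gas phase. Thermal terms then lead to a 26.7 kcal/mol barrier in enthalpy above the minimum at the reactant end of the path at ωB97M-V/def2-TZVP//B3LYP-D3(BJ)/def2-SVP in the gas phase. The next quantity is the one that enters the rate of the step: the gap between the saddle point and the minimum it is reached from. The harmonic treatment yields a 28.8 kcal/mol barrier in free energy (harmonic, 1 atm) above the minimum at the reactant end of the path at ωB97M-V/def2-TZVP//B3LYP-D3(BJ)/def2-SVP in the gas phase. Another treatment of the soft vibrations yields a 27.7 kcal/mol barrier in free energy (low modes after Grimme, 1 atm) above the minimum at the reactant end of the path at ωB97M-V/def2-TZVP//B3LYP-D3(BJ)/def2-SVP in the gas phase. The other standard state has a 28.8 kcal/mol barrier in free energy (harmonic, 1 M) above the minimum at the reactant end of the path at ωB97M-V/def2-TZVP//B3LYP-D3(BJ)/def2-SVP in the gas phase. With both changes in place, the answer is a 27.7 kcal/mol barrier in free energy (low modes after Grimme, 1 M) above the minimum at the reactant end of the path at ωB97M-V/def2-TZVP//B3LYP-D3(BJ)/def2-SVP in the gas phase.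

Now the geometries stay and the method changes. With the saddle point and the minima on both sides kept as optimised at B3LYP-D3(BJ)/def2-SVP, the barrier in electronic energy above the minimum at the reactant end of the path in the gas phase comes to 24.3 kcal/mol at B3LYP-D3(BJ)/def2-SVP, 27.6 kcal/mol at M06-2X/def2-TZVP, 27.3 kcal/mol at PBE0-D3(BJ)/def2-TZVP, 30.5 kcal/mol at ωB97X-D/def2-SVP and 28.5 kcal/mol at ωB97M-V/def2-TZVP. First, in electronic energy in the gas phase, the change from B3LYP-D3(BJ)/def2-SVP to M06-2X/def2-TZVP//B3LYP-D3(BJ)/def2-SVP raises the barrier, counted from the minimum at the reactant end of the path, by 3.3 kcal/mol. Second, in electronic energy in the gas phase, the change from B3LYP-D3(BJ)/def2-SVP to PBE0-D3(BJ)/def2-TZVP//B3LYP-D3(BJ)/def2-SVP raises the barrier, counted from the minimum at the reactant end of the path, by 3.0 kcal/mol. Third, in electronic energy in the gas phase, the change from B3LYP-D3(BJ)/def2-SVP to ωB97X-D/def2-SVP//B3LYP-D3(BJ)/def2-SVP raises the barrier, counted from the minimum at the reactant end of the path, by 6.3 kcal/mol.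

Continuum models of two solvents come last. Going from the gas phase to a conductor-like polarizable continuum model of acetonitrile at B3LYP-D3(BJ)/def2-SVP, in electronic energy, raises the barrier, counted from the minimum at the reactant end of the path, by 1.4 kcal/mol. With the second model of that solvent, going from the gas phase to the SMD (solvation model based on density) continuum model of acetonitrile at B3LYP-D3(BJ)/def2-SVP, in electronic energy, raises the barrier, counted from the minimum at the reactant end of the path, by 1.8 kcal/mol. For the other solvent, going from the gas phase to a conductor-like polarizable continuum model of toluene at B3LYP-D3(BJ)/def2-SVP, in electronic energy, moves the barrier, counted from the minimum at the reactant end of the path, by 0.8 kcal/mol, which counts as about the same. With its second model, going from the gas phase to the SMD (solvation model based on density) continuum model of toluene at B3LYP-D3(BJ)/def2-SVP, in electronic energy, raises the barrier, counted from the minimum at the reactant end of the path, by 1.3 kcal/mol.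

The last question is where the step leads. The opening has a reaction energy in electronic energy between the minima at the two ends of the path at B3LYP-D3(BJ)/def2-SVP in the gas phase that comes to 18.2 kcal/mol. The step shows a reaction energy in electronic energy between the minima at the two ends of the path at ωB97M-V/def2-TZVP//B3LYP-D3(BJ)/def2-SVP in the gas phase that comes to 20.1 kcal/mol. The blind forecast of 3.0 kcal/mol for the reaction energy in electronic energy between the minima at the two ends of the path at ωB97M-V/def2-TZVP//B3LYP-D3(BJ)/def2-SVP in the gas phase came out 17.1 kcal/mol too low.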